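The bonds to be made in `Br[c:6]1o[cH:7][cH:8][cH:9]1.N/C(=[O+]\[B-](F)(F)F)[CH:5]=[CH2:4]>>N/C(=[O+]\[B-](F)(F)F)[C@H:5]1[C@H:7]2O[C@:6](Br)([CH:9]=[CH:8]2)[CH2:4]1` are C6-C4 and C7-C5; none has to break outright. Each new bond joins a carbon next to the ring oxygen of the bromofuran to one end of the alkene. C6 carries the bromine and C7 a hydrogen. On the other partner, C4 is the methylene end and C5 is the carbon that bears the amide carbon. The oxygen of that amide is drawn with a positive formal charge and is bound to a boron that carries three fluorines and a negative formal charge.

The remaining changes belong to the same step. C4-C5 drops to a single bond. In the five-membered ring of the reactant as drawn, C6-C9 and C8-C7 are the double bonds: each drops to a single bond, and C9-C8 rises to a double bond. C8 and C9 each keep their hydrogen and make no new bond to the other partner. The ring oxygen stays bonded to C6 and C7 and ends as a one-atom bridge between them across the six-membered carbon ring of the product. The bromine stays on C6, which then has four single bonds: to the bromine, the ring oxygen, C9 and C4. The drawing shows no change at the amide nitrogen, the amide carbon or the boron, and the two formal charges stand as they did in the reactant.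

At the transition state the reacting atoms form a ring of six atoms, and this saddle point is exo, with the amide carbonyl group s-cis to the C4-C5 double bond and with boron anti. How high does it lie?

Energies are electronic, at B3LYP-D3(BJ)/def2-SVP; the barrier is counted from the complex of the two partners; each number in a solvent rests on single points at the gas-phase geometries and is set against the gas phase; 0.5 kcal/mol or less counts as about the same. For this saddle point the calculation gives a barrier of 20.0 kcal/mol in the gas phase. In the conductor-like model acetonitrile lowers the barrier by 2.6 kcal/mol and toluene lowers it by 1.3 kcal/mol. In SMD acetonitrile lowers the barrier by 2.9 kcal/mol and toluene lowers it by 1.3 kcal/mol. Which of the two continuum models is used, the conductor-like one or SMD, moves the barrier by no more than 0.5 kcal/mol for either solvent. Charges are IAO charges. The labelled atoms are the four carbons of the furan ring, C6 to C9, and the two alkene carbons, C4 and C5; at them C6-C4 and C7-C5 form, C6-C9, C8-C7 and C4-C5 drop to single bonds, and C9-C8 rises to a double bond. Signs aside, the labelled atoms bear 0.14 e more charge at the transition state than at the reactant end of the path. Of every 100 steps computed alike whose labelled atoms bear over 0.10 e more charge, signs aside, at the transition state, acetonitrile in the conductor-like model lowers the barrier in 64, leaves it about the same in 20 and raises it in 16: this step is one of the 64 with the lower barrier; in SMD acetonitrile lowers this step's barrier.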